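The groups at the reacting atoms can be read off the step as drawn, `C[C:5](/[CH:7]=[N:6]/c1cccc([N+](=O)[O-])c1)=[N+:9]=[N-:8]>>C[c:5]1[cH:7][n:6](-c2cccc([N+](=O)[O-])c2)[n:8][n:9]1`. As drawn, from left to right, this step is a ring closure of an alpha-diazoimine to a 1,2,3-triazole.

The reactant is an open chain with two functional ends joined by the single bond C7-C5. At one end stands the diazo group: C5 is its carbon and carries a methyl group, N9 is its central nitrogen with the formal positive charge, and N8 is its terminal nitrogen with the formal negative charge. At the other end stands the imine, whose double bond is N6-C7. C7 carries one hydrogen. N6 carries a phenyl ring, and that ring bears a nitro group meta to the nitrogen. The product is an isomer of the reactant, a single molecule built on a five-membered ring of two carbons and three nitrogens, and that ring carries no formal charge. Its members, in ring order, are C5, C7, N6, N8 and N9. One bond is new on the product side: N6-N8 forms between the imine nitrogen and the terminal nitrogen of the diazo group, and this bond closes the ring. No pair of atoms bonded in the reactant comes apart. With the ring written in alternating single and double bonds, C7-C5 rises to a double bond, and N6-C7 and C5-N9 each drop to a single bond. N6 now holds the aryl group as a ring nitrogen.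

In this class one molecule becomes another; a single level serves throughout, B3LYP-D3(BJ)/def2-SVP in the gas phase, for geometries and harmonic frequencies too; each reaction energy is the difference between the minima at the two ends of the path: what the product side has, less what the reactant side has. This step has an electronic reaction energy of -19.2 kcal/mol; with zero-point energy it stands at -17.2 kcal/mol: a correction of +2.0 kcal/mol. Every vibration keeps some energy even at absolute zero, its zero-point energy; as many molecules leave as entered, and what changes is how stiff the vibrations are. For the 550 computed steps of whatever class in which one molecule becomes another, the largest with 23 non-hydrogen atoms, the corrections centre on a median of +0.3 kcal/mol, with four in five between -1.0 kcal/mol and +2.1 kcal/mol; without a class to go by, the estimate is the electronic reaction energy itself, give or take 1.8 kcal/mol. +2.0 kcal/mol is the median correction of 38 counted steps of this one class; four in five of them lie from +2.0 kcal/mol to +2.2 kcal/mol; this step's own correction lies at the lower end of that range. For a further step of the class: add 2.0 kcal/mol to its electronic reaction energy to obtain the one with zero-point energy; margin 0.2 kcal/mol, as far as that range reaches from the median; the margins told here describe the correction's spread, not the reaction energy's accuracy. This step by the coarser rule: -19.2 kcal/mol unchanged, against -17.2 kcal/mol from the calculation, a gap of 2.0 kcal/mol, outside that rule's margin of 1.8 kcal/mol. With the class's median, -19.2 kcal/mol plus 2.0 kcal/mol, the estimate for this step, -17.2 kcal/mol, meets the computed value to the tenth; here the class's rule comes nearer.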